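`CC(N)[N:7]=[C:8]=O.[H][H]`

Question: how high is the barrier when `[H][H]` adds in one step across the N7-C8 bond of `CC(N)[N:7]=[C:8]=O`, and what does the transition state look like?

The forecaster could see the two structures, the bonds that change, the level and the medium; it could see no number of the calculation. Partner A is `[H][H]`, which bears Ha and Hb, and partner B is `CC(N)[N:7]=[C:8]=O`, which bears N7 and C8. The drawing settles the connections. C8 carries the oxygen, and N7 is joined to the carbon that bears the methyl and amino groups. Two bonds form, C8-Ha and N7-Hb, while Hb-Ha breaks and N7-C8 drops to a single bond. The oxygen stays on C8 throughout. In the product, C8 bears Ha and N7 bears Hb. The four atoms N7, C8, Ha and Hb form a ring of four atoms at the transition state.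

The forecaster reasoned that an uncatalysed four-centre addition would be costly. It argued that partner A would have to be strongly stretched and polarized before either end could bond. It reasoned that the polar carbon-nitrogen bond would lower that cost. The forecaster expected the hydride-like end of the stretched partner A to go to C8 and the proton-like end to go to N7. It mistook the amino group for a plain donor that would feed some electron density toward N7 and make that atom a little more basic; across the saturated carbon between them, that group withdraws inductively and can donate only by hyperconjugation. The forecaster inferred its figure for the barrier from weighing that cost against the help it expected. The forecaster pictured a central transition state. It expected Hb-Ha to be well stretched and C8-Ha to be still long. It reasoned that N7-Hb should be the shorter forming bond because proton transfer to the basic nitrogen would run ahead of hydride delivery to carbon. It thought both forming bonds would be clearly beyond their final lengths and already substantially formed.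

Now the calculation, taken in turn: the height, then the cost of reaching the saddle point, then the bonds. What follows is electronic energy at ωB97M-V/def2-TZVP on geometries from B3LYP-D3(BJ)/def2-SVP in the gas phase wherever nothing else is named, with each barrier counted from the complex of the two partners. The saddle point between the two ends carries a single imaginary frequency of 1970i cm-1. Along the path the bonds change in one stage. How high does it stand? On the geometries optimised at B3LYP-D3(BJ)/def2-SVP, the saddle point's and those of the minima on both sides, the barrier in electronic energy above the complex of the two partners in the gas phase comes to 58.2 kcal/mol at B3LYP-D3(BJ)/def2-SVP, 62.0 kcal/mol at M06-2X/def2-TZVP and 59.6 kcal/mol at ωB97M-V/def2-TZVP. The blind forecast of 42.0 kcal/mol for the barrier in electronic energy above the complex of the two partners at ωB97M-V/def2-TZVP//B3LYP-D3(BJ)/def2-SVP in the gas phase lies 17.6 kcal/mol under the calculated value. The step as a whole comes with a reaction energy of -26.6 kcal/mol in electronic energy between the minima at the two ends of the path at ωB97M-V/def2-TZVP//B3LYP-D3(BJ)/def2-SVP in the gas phase.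

The next matter is what each partner pays at the saddle point. The electronic distortion energy of partner A at B3LYP-D3(BJ)/def2-SVP in the gas phase, 15.3 kcal/mol, is smaller than that of partner B, 30.7 kcal/mol. Set beside these stands an electronic interaction energy of 13.0 kcal/mol between the two distorted partners at the transition state at B3LYP-D3(BJ)/def2-SVP in the gas phase. Turning to the orbitals of the two partners, the gap from the HOMO of partner B to the LUMO of partner A at B3LYP-D3(BJ)/def2-SVP, 8.9 eV, is smaller than the gap from the HOMO of partner A to the LUMO of partner B at B3LYP-D3(BJ)/def2-SVP, 12.2 eV.

Each forming bond now gets its two lengths, the one at the end of the path and the one at the saddle point. For C8-Ha the path reaches a C8-Ha distance of 1.12 Å at the product end of the path, and the saddle point has a C8-Ha distance of 1.51 Å at the transition state. The forecast of 1.55 Å for C8-Ha is 0.04 Å longer than the calculated value and counts as a hit. The nitrogen side comes next. Its path reaches an N7-Hb distance of 1.01 Å at the product end of the path, and the saddle point has an N7-Hb distance of 1.39 Å at the transition state. The forecast of 1.35 Å for N7-Hb is 0.04 Å shorter than the calculated value and counts as a hit. The bond that breaks remains. For it the path starts with an Hb-Ha distance of 0.76 Å at the reactant end of the path, and the saddle point has an Hb-Ha distance of 1.01 Å at the transition state.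

Lengths alone leave open how far each bond has travelled, and bond orders speak to that. The bond orders are of Wiberg's kind, in the IAO basis and the charges are IAO charges, at B3LYP-D3(BJ)/def2-SVP. The saddle point has a C8-Ha bond order of 0.36 at the transition state, an N7-Hb bond order of 0.33 and an Hb-Ha bond order of 0.35. The fourth bond on the list shows an N7-C8 bond order of 1.54. C8-Ha has made 41% of its change in bond order. N7-Hb has made 37% of its change in bond order. Hb-Ha has made 65% of its change in bond order. Along the path C8-Ha and N7-Hb change together. The imaginary mode divides its motion among the same three bonds. Hb-Ha makes up 45% of the stretching of the three forming and breaking bonds in the imaginary mode, N7-Hb makes up 40% of the stretching of the three forming and breaking bonds in the imaginary mode, and C8-Ha makes up 15% of the stretching of the three forming and breaking bonds in the imaginary mode. The three forming and breaking bonds have made 48% of their change in bond order on average at the transition state. The blind forecast that the transition state would be central holds: this is a central transition state.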